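`[CH2:6]=[NH+:3][CH2-:1].CC[C:4](C)=[CH2:8]`

Where do C6-C8 and C1-C4 have to be made, and what gives way for them? Read it off the drawing: `[CH2:6]=[NH+:3][CH2-:1].CC[C:4](C)=[CH2:8]>>CC[C@@:4]1(C)[CH2:1][NH:3][CH2:6][CH2:8]1`. The step drawn here, read from left to right, is a 1,3-dipolar cycloaddition of an azomethine ylide to an alkene. On the left you have two molecules. The azomethine ylide `[CH2:6]=[NH+:3][CH2-:1]` is a chain of three heavy atoms: C6, a methylene end joined to N3 by a double bond, and C1, a methylene end joined to N3 by a single bond. N3 carries a hydrogen and the positive charge, C1 the negative one. The alkene `CC[C:4](C)=[CH2:8]` has a methylene end at C8, and its other alkene carbon, C4, bears a methyl group and an ethyl group. What changes? C6-C8 forms, and C1-C4 forms. C6-N3 drops to a single bond, and so does C8-C4. No bond is lost outright. And on the right? The product `CC[C@@:4]1(C)[CH2:1][NH:3][CH2:6][CH2:8]1` is one neutral molecule, a ring of five atoms: C4, C1, N3, C6, C8. C4 is a stereocentre in this drawing. By reaction energy is meant the difference between the separate, relaxed molecules of the two sides; the comparison is of electronic energies in the gas phase; one set of geometries, optimised at B3LYP-D3(BJ)/def2-SVP, serves both levels. From B3LYP-D3(BJ)/def2-SVP to B3LYP-D3(BJ)/def2-TZVP this step's reaction energy goes from -63.4 kcal/mol to -57.7 kcal/mol, a shift of +5.7 kcal/mol. For this class (449 counted steps), shifts run from +5.9 kcal/mol to +8.0 kcal/mol in eight cases of ten, with a median of +6.7 kcal/mol; among those counted, this step lies under that span. For a further step in this class, the reaction energy at B3LYP-D3(BJ)/def2-TZVP is estimated as the one at B3LYP-D3(BJ)/def2-SVP plus 6.7 kcal/mol; 1.3 kcal/mol is the margin, as far as that span reaches from the median; what the margin covers is the shift's spread among the counted steps, not the error of either level. For this step the rule yields -63.4 kcal/mol plus 6.7 kcal/mol, that is -56.7 kcal/mol; the calculation at B3LYP-D3(BJ)/def2-TZVP has -57.7 kcal/mol, 1.0 kcal/mol away, inside the margin; since the margin is the span's longer side, a step beyond the end nearer the median can still lie inside it. On the same geometries the more reliable ωB97M-V/def2-TZVP gives this step a reaction energy of -70.4 kcal/mol.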